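The forecaster saw the drawing of the step and the bonds that change: `O=c1o[cH:1][cH:7][cH:3][cH:8]1.C/[CH:9]=[CH:5]/Br>>C[C@@H:9]1[C@@H:8]2C(=O)O[C@@H:1]([CH:7]=[CH:3]2)[C@H:5]1Br`. Of the calculation it saw no number.

The step drawn here, read from left to right, is a Diels-Alder reaction of a 2-pyrone with an alkene.

Partner A is `O=c1[cH:8][cH:3][cH:7][cH:1]o1`, which bears C1, C3, C7 and C8, and partner B is `C/[CH:9]=[CH:5]/Br`, which bears C5 and C9. The drawing shows a six-membered ring in partner A. C1 sits on the ring oxygen, and C8 sits next to the carbonyl carbon. In partner B, C9 carries the methyl group and C5 carries the bromine. Two bonds form, C8-C9 and C1-C5, while C3-C7 rises to a double bond and C1-C7, C3-C8 and C9-C5 drop to single bonds.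

What should the barrier be? The forecaster judged partner A a poor diene, since it would have to give up the delocalization of its ring. The forecaster expected neither frontier pairing to be strongly favorable, since the alkene bears only a methyl group and a bromine. The forecaster reasoned that the entropy loss of joining two molecules would add to the cost, and it concluded with a figure for the barrier.

What should the two new bonds look like? The forecaster mistook C8, beside the ester carbonyl, for the electron-poor end of the diene, which in this pyrone is C1. The forecaster reasoned that C8-C9 would pair the supposedly electron-poor end with the methyl-bearing alkene carbon and should be the shorter partial bond. C1-C5 should then be the longer one, since the bromine-bearing carbon would be a poor match for C1, which the forecaster mistook for the nucleophilic terminus (in fact C8).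

And the look of the transition state? The forecaster reasoned that both partial bonds would stay long and that the diene carbons would be only partly pyramidalized. The transition state should therefore be central.

Now to the calculation, and to the height of the climb. The level is B3LYP-D3(BJ)/def2-SVP in the gas phase, the energies are given in free energy (low modes after Grimme, 1 atm) and a barrier is counted from the separated molecules, unless something else is named. The saddle point carries a single imaginary frequency of 504i cm-1. The path has a single stage. At this saddle point, the 21.8 kcal/mol of electronic energy to distort partner A, the 15.2 kcal/mol of electronic energy to distort partner B and the electronic interaction energy of -19.6 kcal/mol between them add up to the barrier of 17.4 kcal/mol in electronic energy above the separated molecules at B3LYP-D3(BJ)/def2-SVP in the gas phase. Counted in free energy, the calculation arrives at a barrier of 32.8 kcal/mol at B3LYP-D3(BJ)/def2-SVP in the gas phase, in free energy (low modes after Grimme, 1 atm), above the separated molecules. The blind forecast of 30.0 kcal/mol for the barrier in free energy (low modes after Grimme, 1 atm) above the separated molecules at B3LYP-D3(BJ)/def2-SVP in the gas phase proved 2.8 kcal/mol too low. For the step as a whole, the calculation gives a -7.6 kcal/mol reaction energy at B3LYP-D3(BJ)/def2-SVP in the gas phase, in free energy (low modes after Grimme, 1 atm), between the separate, relaxed molecules of the two sides.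

How far apart do the reacting carbons stand at the saddle point? The optimised structure has a C8-C9 distance of 2.31 Å at the transition state. The forecast of 2.15 Å for C8-C9 proved 0.16 Å too short. At the other new bond, the same structure has a C1-C5 distance of 2.13 Å. The forecast of 2.30 Å for C1-C5 proved 0.17 Å too long. For scale, the path ends with a C8-C9 distance of 1.57 Å at the product end of the path and a C1-C5 distance of 1.54 Å.

The remaining question concerns the look of the saddle point. By bond order is meant the Wiberg bond order in the IAO basis, by charge the IAO charge. The new bonds show a C8-C9 bond order of 0.34 at the transition state and a C1-C5 bond order of 0.42. Bonds within the partners show a C3-C7 bond order of 1.49 and a C9-C5 bond order of 1.45. C8-C9 stands at 36% of its change in bond order, and C1-C5 stands at 42% of its change in bond order. The two forming bonds have made 39% of their change in bond order on average. The blind forecast that the transition state would be central does not hold: the transition state is early.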